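`COC[CH2:7][OH:6].C1C[C:5](=[O:9])C1>>COC[CH:7]=[O:6].C1C[CH:5]([OH:9])C1`

`FC(F)[CH2:7][OH:6].C1C[C:5](=[O:9])C1>>FC(F)[CH:7]=[O:6].C1C[CH:5]([OH:9])C1`

The pair shown is made of two reactions of a single class: from left to right as drawn, an uncatalysed transfer of two hydrogens from an alcohol to a carbonyl group each time.

The single change between the two structures is the group on C7: a methoxymethyl group in the methoxymethyl member, a difluoromethyl group in the difluoromethyl member. On the left-hand side of each reaction stand an alcohol, in which C7 carries the hydroxyl oxygen O6 with its hydrogen H6 and also the hydrogen H7, and cyclobutanone, with its carbonyl carbon C5 doubly bonded to O9. On the right-hand side stand an aldehyde, with C7 as its carbonyl carbon, and cyclobutanol, with C5 as the ring carbon that bears the hydroxyl group. In both members the right-hand side has two bonds that the left-hand side lacks: H7-C5 and H6-O9. Two bonds of the left-hand side are gone: H7-C7 and O6-H6. C7-O6 rises to a double bond, and C5-O9 drops to a single bond. On both sides the changed group stands on C7, an atom whose bonds change, and C5 and O9 lie in the other molecule. The methoxy oxygen of the methoxymethyl group and the two fluorines of the difluoromethyl group stand one bond beyond the group carbon attached to C7.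

The four reaction energies are electronic energies, computed at B3LYP-D3(BJ)/def2-SVP; in the solvent model no structure is relaxed again: reactants and products stand as optimised in the gas phase; a reaction energy is, for both members, the difference between the separate, relaxed molecules of the two sides, left-hand side subtracted from right-hand side; reaction energies are ranked with their signs, the more negative being the lower, and not ranked at 1.0 kcal/mol or less apart.

The methoxymethyl member has a reaction energy of 8.9 kcal/mol in the gas phase, the difluoromethyl member one of 13.3 kcal/mol: a difference of 4.4 kcal/mol, and the methoxymethyl member lies lower.

In a conductor-like polarizable continuum model of toluene the methoxymethyl member shows a reaction energy of 8.3 kcal/mol, the difluoromethyl member one of 13.9 kcal/mol: a difference of 5.6 kcal/mol, and the methoxymethyl member lies lower.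

Subtracting the methoxymethyl member's reaction energy from the difluoromethyl member's gives the energy of a formal exchange: the difluoromethyl member's reaction forwards, the methoxymethyl member's backwards.

On going from the gas phase to the conductor-like model of toluene the reaction energy of the methoxymethyl member shifts by -0.6 kcal/mol, the one of the difluoromethyl member by +0.6 kcal/mol; the difference between the two changes by 1.2 kcal/mol, from +4.4 kcal/mol to +5.6 kcal/mol.

From 215 reactions of this class 242 pairs were formed and counted: 0.3 kcal/mol is the median size of a difference's change, 0.5 kcal/mol that of a reaction energy's shift; in eight pairs out of ten the change is 0.6 kcal/mol or less; of 153 pairs with a lower member in the gas phase, that member is still the lower in the conductor-like model of toluene in 146, the other one in none, and the call is too close in 7; that count includes this pair.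

For a pair of the class that was not counted, no correction is applied: the difference in the gas phase is taken over in the conductor-like model of toluene, and eight times out of ten that misses by 0.6 kcal/mol or less; the ranking is kept in 146 of 153 ranked pairs; single reaction energies are shifted more, but less than twice as much: 0.5 kcal/mol against 0.3 kcal/mol in the median; the counts compare one setting with the other and give no verdict on the continuum model.

Carried over unchanged, this pair's difference would be off by 1.2 kcal/mol, outside the 0.6 kcal/mol allowed; the methoxymethyl member stays the lower member, in the gas phase and in the conductor-like model of toluene.

How often such an estimate holds was counted on some computed cases of the class; for further cases it may hold less often.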